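`C[Si](C)(C)[C@@H:5]1[C:1](=O)[CH:3]=[C:6]1F`

One group is all that differs between today's two molecules, and it stands on C6: you have the fluoro member, `C[Si](C)(C)[C@@H:5]1[C:1](=O)[CH:3]=[C:6]1F`, and the methoxymethyl member, `COC[C:6]1=[CH:3][C:1](=O)[C@@H:5]1[Si](C)(C)C`. Each is a four-membered ring with a ring ketone and a trimethylsilyl group. Both open the same way, and here is the fluoro case as drawn: `C[Si](C)(C)[C@@H:5]1[C:1](=O)[CH:3]=[C:6]1F>>C[Si](C)(C)/[CH:5]=[C:6](\F)[CH:3]=[C:1]=O`.

What has to happen to the bonds? C1-C5 breaks, and the ring is gone. C3-C6 drops to a single bond, C6-C5 rises to a double bond, and C1-C3 rises to a double bond.

Where, then, does the change sit? C6 keeps its two ring neighbours, C3 and C5, in the drawing, so it gains no neighbour and loses none. It does stand right next to C5, one end of the bond that breaks.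

That leaves you with some questions. Does a swap on C6 touch the barrier at all? Does C1-C5 look any different at the saddle point? What charge sits on C5 there? And where does each step end?

Before any energy, fix the ground rule: the setting, unless another is named: electronic energy, ωB97M-V/def2-TZVP//B3LYP-D3(BJ)/def2-SVP, the gas phase; a barrier is measured from the reactant at its lowest located minimum. Start with the barrier. In the calculation, going from the methoxymethyl member to the fluoro member lowers the barrier in electronic energy above the reactant at its lowest located minimum at ωB97M-V/def2-TZVP//B3LYP-D3(BJ)/def2-SVP in the gas phase by 4.9 kcal/mol, from 28.9 kcal/mol to 24.0 kcal/mol.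

Now go to the two transition states and hold them side by side. A word on the terms you will meet there: the charges are IAO charges and the bond orders are of Wiberg's kind, in the IAO basis, at B3LYP-D3(BJ)/def2-SVP. Where on the path does each one stand? The transition state is central in both members.

The group stands on C6. The next bond to ask about is C1-C5, the one that breaks. How long is it at the saddle point, and what charge does C1 carry? The two members are about the same in the C1-C5 distance and the charge on C1, all at the transition state.

Now turn to C5, the atom beside the group. What charge does it carry at that point? The charge on C5 at the transition state of the fluoro member, -0.56 e, is more negative than that at the transition state of the methoxymethyl member, -0.52 e.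

Follow each chain on to its open product. Where does it finish? The reaction energy in electronic energy between the reactant and the product, each at its lowest located minimum at ωB97M-V/def2-TZVP//B3LYP-D3(BJ)/def2-SVP in the gas phase for the fluoro member, -3.8 kcal/mol, is lower than that for the methoxymethyl member, -2.2 kcal/mol.

Last, set the opening pair of barriers beside a second pair, and judge the two for yourself: the barrier in electronic energy above the reactant at its lowest located minimum at B3LYP-D3(BJ)/def2-SVP in the gas phase for the methoxymethyl member, 26.0 kcal/mol, is higher than that for the fluoro member, 20.8 kcal/mol.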